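`[H]/[O+:3]=[C-:4]/[CH:7](C)C#N`

Three atoms carry this step: C7, C4 and H7. At the saddle point they form a ring of three atoms. Let me see what happens inside it.

I start from `[H]/[O+:3]=[C-:4]/[CH:7](C)C#N`. C4 bears the formal negative charge. Its neighbour O3 bears the formal positive charge and a hydrogen of its own. On the other side of C4 stands C7. C7 holds a methyl group, a cyano group and H7.

I end at `C/[C:7](C#N)=[CH:4]\[OH:3]`. Here the former H7 stands on C4. The formal charges are gone. O3 is a plain hydroxyl oxygen.

Now the bonds, one at a time. C7-H7 breaks. C4-H7 forms. That is a hydrogen moving from one carbon to the carbon next door. C7-C4 rises to a double bond. C4-O3 drops to a single bond. Nothing else changes as drawn. The methyl group and the cyano group stay on C7 throughout.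

I commit to that: one hydrogen, two neighbouring carbons, one saddle point.

Now the energies. I need a convention before any number, and it is this: energies are given in electronic energy at B3LYP-D3(BJ)/def2-SVP in the gas phase, unless something else is named, and a barrier is counted from the minimum at the reactant end of the path.

How high is the climb at the geometry's own level? The optimised structures give an 18.3 kcal/mol barrier in electronic energy above the minimum at the reactant end of the path at B3LYP-D3(BJ)/def2-SVP in the gas phase. Where does the path end? The product side lies at a -51.8 kcal/mol reaction energy in electronic energy between the minima at the two ends of the path at B3LYP-D3(BJ)/def2-SVP in the gas phase.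

Next question. How much does the number move when the level changes? I take the levels in the order of their names.

I begin by leaving out the dispersion term. That single point gives an 18.1 kcal/mol barrier in electronic energy above the minimum at the reactant end of the path at B3LYP/def2-SVP//B3LYP-D3(BJ)/def2-SVP in the gas phase. Put as a shift: at B3LYP-D3(BJ)/def2-SVP, in electronic energy, the D3(BJ) dispersion term moves the barrier, counted from the minimum at the reactant end of the path, by 0.2 kcal/mol, which counts as about the same. The reaction energy comes out as a -51.9 kcal/mol reaction energy in electronic energy between the minima at the two ends of the path at B3LYP/def2-SVP//B3LYP-D3(BJ)/def2-SVP in the gas phase.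

Then the next level on my list. Here I find a 19.6 kcal/mol barrier in electronic energy above the minimum at the reactant end of the path at M06-2X/def2-TZVP//B3LYP-D3(BJ)/def2-SVP in the gas phase. Against the starting level, in electronic energy in the gas phase, the change from B3LYP-D3(BJ)/def2-SVP to M06-2X/def2-TZVP//B3LYP-D3(BJ)/def2-SVP raises the barrier, counted from the minimum at the reactant end of the path, by 1.3 kcal/mol. For the end of the path the computed value is a -49.7 kcal/mol reaction energy in electronic energy between the minima at the two ends of the path at M06-2X/def2-TZVP//B3LYP-D3(BJ)/def2-SVP in the gas phase.

One level remains. What does it make of the same hydrogen shift? For the reaction energy it returns a -46.9 kcal/mol reaction energy in electronic energy between the minima at the two ends of the path at ωB97M-V/def2-TZVP//B3LYP-D3(BJ)/def2-SVP in the gas phase. For the climb it returns a 20.3 kcal/mol barrier in electronic energy above the minimum at the reactant end of the path at ωB97M-V/def2-TZVP//B3LYP-D3(BJ)/def2-SVP in the gas phase. As for the shift, in electronic energy in the gas phase, the change from B3LYP-D3(BJ)/def2-SVP to ωB97M-V/def2-TZVP//B3LYP-D3(BJ)/def2-SVP raises the barrier, counted from the minimum at the reactant end of the path, by 2.0 kcal/mol.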